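The forecaster could see the drawn structures and the list of bonds that change; it could see no geometry, no bond order and no energy. The reactants are propene, `C[CH:2]=[CH2:4]`, and the acetyl amidine `[H]/N=[C:9](\N)[C:3](C)=O`; the product is the single molecule `[H]/N=[C:9](\N)[CH2:4][CH:2](C)[C:3](C)=O`. In the reactant drawing C3 is the carbonyl carbon, which bears a methyl group, and C9 is the amidine carbon, which bears two nitrogen atoms. C2 is the alkene carbon that bears a methyl group, and C4 is the methylene end. Between reactants and product C2-C3 forms, C4-C9 forms and C3-C9 breaks, while C2-C4 drops to a single bond. The four reacting atoms make up a ring of four atoms at the transition state.

The forecaster reasoned that four electrons shifting in a four-centred arrangement would find no orbital relief. It expected the barrier to be high for that reason. The forecaster thought that the oxygen on the carbonyl carbon and the two nitrogens on the amidine carbon would polarise the breaking bond, and it expected this to soften the barrier without making the step easy. For the geometry, the forecaster pictured the breaking bond as stretched beyond its normal single-bond length, and it expected the forming bond between the methylene end and the amidine carbon to be long. The forecaster judged the exchange of one sigma and one pi bond for two sigma bonds to be about balanced in bond count. It concluded that the transition state should be central.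

The saddle point and the energies are the RGD1 data set's: electronic energies at B3LYP-D3/TZVP in the gas phase, each side as the set optimised it, each molecule on its own. The set assigned the saddle point to this reaction with a trained classifier and reports no path followed from it at a DFT level. Bond orders (Wiberg, IAO basis) and IAO charges are ours, at B3LYP-D3(BJ)/def2-SVP on the set's geometries.

The geometry of the four-membered ring comes up for inspection at the forming bond of the methylene end. The optimised saddle point has a C4-C9 distance of 2.20 Å at the transition state. The forecast of 2.20 Å for C4-C9 was exactly right, which counts as a hit. The bond that breaks between the carbonyl carbon and the amidine carbon shows a C3-C9 distance of 1.93 Å. On this length, the forecast of 2.10 Å for C3-C9 was 0.17 Å too long. The remaining forming bond appears with a C2-C3 distance of 1.74 Å.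

The bond orders say how far each change has come in this one picture. C2-C3 stands at 66% of its change in bond order, and C4-C9 stands at 27% of its change in bond order. For the breaking bond, C3-C9 stands at 48% of its change in bond order. The former double bond is found as C2-C4 with a bond order of 1.22. On average the three forming and breaking bonds stand at 47% of their change in bond order. As to the position of the saddle point, the blind forecast that the transition state would be central holds: the saddle point is central.

The energies remain. The calculation gives a reaction energy of -23.0 kcal/mol. For the back reaction there is an 86.5 kcal/mol reverse barrier above the product. The forward direction has a barrier above the separate reactants that comes to 63.5 kcal/mol. Regarding this height: the blind forecast of 65.0 kcal/mol for the barrier was 1.5 kcal/mol too high, which counts as a hit.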